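A forecaster who sees these structures would look at the nitro group at once. Here is the step as we draw it on the board: `CC[C@:10](C(C)C)([C:9](=[O:4])[O-:7])[N+:6](=[O:2])[O-:3]>>CC[C:10](C(C)C)=[N+:6]([O-:2])[O-:3].[C:9](=[O:4])=[O:7]`.

The step drawn here, read from left to right, is a loss of carbon dioxide from a nitroacetate anion.

Let us take our time over the drawing before anyone reaches for a number. On the left, C10 carries an ethyl group, an isopropyl group, the carboxylate carbon C9 and the nitrogen N6. C9 holds O4 and O7, with the formal negative charge of the carboxylate drawn on O7. N6 holds O2 and O3 and bears a formal positive charge. The ethyl and isopropyl groups stay on C10 on both sides of the arrow. On the right, C9 stands apart with O4 and O7 as carbon dioxide. The one bond drawn as broken is C9-C10. In the same drawing, O7-C9 rises to a double bond, C10-N6 rises to a double bond and N6-O2 drops to a single bond.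

Now we follow the forecaster, with no calculation on the board. The forecaster reasoned that C9-C10 would break heterolytically. It reasoned that the electron pair left on C10 would flow into the nitro group and spread over O2 and O3. The forecaster assumed that no bare carbanion would remain on C10. The forecaster judged the nitro group to be the engine of the step, a strong sink for the developing charge. The alkyl groups on C10 should help as that carbon flattens into a planar carbon-nitrogen double bond. The forecaster mistook the reactant's nitro group, which is neutral overall, for a charged group, and so expected repulsion between it and the carboxylate to help too. The forecaster argued that a stabilized carboxylate would keep the barrier from vanishing. The forecaster pictured a saddle point with C9-C10 stretched, a nearly linear carbon dioxide fragment and the charge mostly on the nitro oxygens. The forecaster concluded that such a saddle point would be central, neither very early nor product-like. It judged the barrier by setting the strength of the sink against the stabilized carboxylate.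

Now we go to the optimised structures, beginning with the one bond that breaks. The calculation has C9-C10 measuring 1.60 Å at the reactant end of the path and C9-C10 measuring 2.31 Å at the transition state. The forecast of 2.10 Å for C9-C10 came out 0.21 Å too short.

Next we want to see how the electrons are shared out at the saddle point. For that, the bond orders are of Wiberg's kind, in the IAO basis and the charges are IAO charges, at B3LYP-D3(BJ)/ma-def2-SVP (with p functions on hydrogen). The breaking bond stands at a C9-C10 bond order of 0.22 at the transition state. Around the carboxylate carbon we read an O7-C9 bond order of 1.79 and a C9-O4 bond order of 1.79. Around the nitrogen we read a C10-N6 bond order of 1.26, an N6-O2 bond order of 1.26 and an N6-O3 bond order of 1.25. C9-C10 has made 75% of its change in bond order. The blind forecast that the transition state would be central does not hold: the saddle point is late.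

The two carbons of the breaking bond remain to be read. For the carboxylate carbon we have C9 with a charge of 0.51 e at the reactant end of the path and C9 with a charge of 0.62 e at the transition state. For its neighbour we have C10 with a charge of 0.02 e at the reactant end of the path and C10 with a charge of -0.05 e at the transition state.

We turn to the energies. The setting, unless another is named: electronic energy, ωB97M-V/def2-TZVP//B3LYP-D3(BJ)/ma-def2-SVP (with p functions on hydrogen), a conductor-like polarizable continuum model of water, with a barrier measured from the minimum at the reactant end of the path; the geometries were optimised in that medium too. The two ends of the path come first, and here the calculation arrives at a reaction energy that comes to 9.8 kcal/mol between the minima at the two ends of the path, in electronic energy at ωB97M-V/def2-TZVP//B3LYP-D3(BJ)/ma-def2-SVP (with p functions on hydrogen) in a conductor-like polarizable continuum model of water.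

How does the continuum enter the climb? The barrier, counted from the reactant at its lowest located minimum, rises by 5.1 kcal/mol on the way from the gas phase into a conductor-like polarizable continuum model of water, at B3LYP-D3(BJ)/ma-def2-SVP (with p functions on hydrogen), both on the geometries optimised in a conductor-like polarizable continuum model of water, in electronic energy. With a second continuum, the barrier, counted from the reactant at its lowest located minimum, rises by 4.6 kcal/mol on the way from the gas phase into a conductor-like polarizable continuum model of dichloromethane, at B3LYP-D3(BJ)/ma-def2-SVP (with p functions on hydrogen), both on the geometries optimised in a conductor-like polarizable continuum model of water, in electronic energy. With a third, the barrier, counted from the reactant at its lowest located minimum, rises by 5.1 kcal/mol on the way from the gas phase into a conductor-like polarizable continuum model of acetonitrile, at B3LYP-D3(BJ)/ma-def2-SVP (with p functions on hydrogen), both on the geometries optimised in a conductor-like polarizable continuum model of water, in electronic energy.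

We close the board with the height of the barrier itself, method by method. Keeping the structures of the saddle point and of the minima on both sides as B3LYP-D3(BJ)/ma-def2-SVP (with p functions on hydrogen) gave them, the barrier in electronic energy above the minimum at the reactant end of the path in a conductor-like polarizable continuum model of water is 11.9 kcal/mol at B3LYP-D3(BJ)/ma-def2-SVP (with p functions on hydrogen), 9.8 kcal/mol at B3LYP-D3(BJ)/def2-TZVP, 15.1 kcal/mol at M06-2X/def2-TZVP, 13.4 kcal/mol at PBE0-D3(BJ)/def2-TZVP and 16.8 kcal/mol at ωB97M-V/def2-TZVP. The blind forecast of 19.0 kcal/mol for the barrier in electronic energy above the minimum at the reactant end of the path at ωB97M-V/def2-TZVP//B3LYP-D3(BJ)/ma-def2-SVP (with p functions on hydrogen) in a conductor-like polarizable continuum model of water came out 2.2 kcal/mol too high.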